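`FC(F)(F)[C:4]1=[C:6](C(F)(F)F)[C@:1]2(C3OCCO3)O[C@H:2]1[CH:8]=[CH:9]2`

Trifluoromethyl groups sit on C4 and C6, a dioxolane ring sits on C1 through its acetal carbon, and C2, C8 and C9 each carry one hydrogen, all in the reaction as drawn: `FC(F)(F)[C:4]1=[C:6](C(F)(F)F)[C@:1]2(C3OCCO3)O[C@H:2]1[CH:8]=[CH:9]2>>FC(F)(F)[C:4]#[C:6]C(F)(F)F.C1COC([c:1]2o[cH:2][cH:8][cH:9]2)O1`. As drawn, from left to right, this step is a retro-Diels-Alder loss of an alkyne from a 7-oxanorbornadiene to a furan.

What is the reactant? It is a bicyclic molecule with C1 and C2 as its bridgeheads. Three bridges join them: a single oxygen, the pair C6 and C4 with their double bond, and the pair C9 and C8 with theirs. The six carbons of the two carbon bridges and the two bridgeheads make up a six-membered ring, and each carbon bridge closes a five-membered ring with the oxygen.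

Which bonds break? C1-C6 breaks and C2-C4 breaks. Each links a bridgehead to the bridge that bears the trifluoromethyl groups, so that whole bridge leaves as one molecule. The two bonds differ at their bridgehead ends: C1 bears the dioxolane ring, and C2 bears hydrogen. Both carbon-oxygen bonds of the oxygen bridge stay, and no bond forms between atoms that were apart.

Which bonds change their order? C4-C6 rises to a triple bond. C1-C9 rises to a double bond, C8-C2 rises to a double bond, and C9-C8 drops to a single bond.

What is new in the products? One is a furan ring of C1, C9, C8, C2 and the oxygen, with the dioxolane ring on C1 and hydrogen on the other three carbons. The other is an alkyne, in which C4 and C6 each bear one trifluoromethyl group. C1 and C2 are drawn as stereocentres in the reactant, and neither is one in the furan.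

The geometries come from B3LYP-D3(BJ)/def2-SVP; the barriers, electronic energies in the gas phase, count from the reactant at its lowest located minimum. This step's barrier reads 34.3 kcal/mol at B3LYP-D3(BJ)/def2-SVP and 31.1 kcal/mol at B3LYP-D3(BJ)/def2-TZVP, a move by -3.2 kcal/mol. In its class, 153 steps computed alike, the same change comes to -1.6 kcal/mol in the median and to between -2.4 kcal/mol and -1.2 kcal/mol in eight of ten: this step lies under the lower end of that span. In eight of ten or more of these steps the class's median, added to the barrier at B3LYP-D3(BJ)/def2-SVP, gave the barrier at B3LYP-D3(BJ)/def2-TZVP to within 0.8 kcal/mol: on a next step of the class computed alike allow for that much. This step's own sum, 32.7 kcal/mol, misses its barrier at B3LYP-D3(BJ)/def2-TZVP by 1.6 kcal/mol: more than the allowance. This step's barrier is better taken from ωB97M-V/def2-TZVP, which on the same geometries gives 39.9 kcal/mol.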